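`CC1(C)C[C@H](c2cc(F)ccc2F)N(c2ccn3nc[c:8]([NH:2][C:6](=[O:4])[c:5]4[n:1]ccn[cH:3]4)c3n2)C1`

On C6, the carbonyl carbon, sit O4 and C5, and C5 belongs to a pyrazine ring in which N1 is bonded to it. On N2 sit H2 and C8, and C8 belongs to a fused pyrazolopyrimidine that carries, at its far end, a pyrrolidine ring bearing a difluorophenyl group and a pair of methyl groups. Let us put the whole molecule on the board: `CC1(C)C[C@H](c2cc(F)ccc2F)N(c2ccn3nc[c:8]([NH:2][C:6](=[O:4])[c:5]4[n:1]ccn[cH:3]4)c3n2)C1`. The motion is a turn around the carbon-nitrogen bond in an N-aryl amide. We mark C6-N2 on the drawing and keep our eyes on the atoms at each of its ends. The source of the energies and structures is OrbMol v2, a neural network potential. The drawing leaves us several questions. Which atom stands on the side of O4 at each end of the motion? Does N2 keep its shape on the way up? Does the bond itself stretch? Does the pyrazine ring stay put, and where does H2 go relative to N1? How high is the top, and where does the far minimum lie?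

We take the ends first. The side of O4 is held by C8 in the first minimum and by H2 in the second minimum. In the first minimum the dihedral angle O4-C6-N2-H2 is about -175°, at the transition state 63°, in the second minimum about 0°. The torsion angle O4-C6-N2-C8 is about -10° in the first minimum, -62° at the saddle point and about -160° in the second minimum. Now we follow the nitrogen. In the first minimum the total of the bond angles around N2 is 358°, at the transition state about 335°, in the second minimum 357°. At the transition state both groups on N2 lean toward O4, one on each face of the carbonyl plane. Next we read the bonds at C6. C6-N2 moves from 1.36 Å in the first minimum to 1.44 Å at the transition state and to 1.36 Å in the second minimum, and C6-O4 moves from 1.22 Å in the first minimum to 1.20 Å in the transition structure and to 1.22 Å in the second minimum. C6-C5 reads 1.50 Å at the saddle, against 1.51 Å in the first minimum and 1.51 Å in the second minimum. We turn to the neighbours. C8-N2 turns as well on the way, and C6-C5 turns as well on the way. The departure from flat about C6-C5 is about 5° in the first minimum, about 30° in the transition structure and about 35° in the second minimum. OrbMol v2 imitates ωB97M-V with def2-TZVPD. At the saddle point H2···N1 is 3.6 Å; it is 2.2 Å in the first minimum and 3.9 Å in the second minimum. The energies come last on our board. The zero is the starting form, with gas-phase electronic energy. The climb ends at a saddle point 23.8 kcal/mol above the start. The barrier belongs to a single initial conformer. The second minimum sits 3.1 kcal/mol above the first. Our board also carries a return barrier of 20.7 kcal/mol. Just one of the two ways over the top was computed.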